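`O=[C:2]1[CH2:5][C@@H:4](C2CC2)[O:8]1`

Start with C5-C2 and C4-O8, the two bonds that have to break in this reaction: `O=[C:2]1[CH2:5][C@@H:4](C2CC2)[O:8]1>>O=[C:2]=[O:8].C1CC1[CH:4]=[CH2:5]`.

The step drawn here, read from left to right, is a loss of carbon dioxide from a beta-lactone ([2+2] cycloreversion to an alkene).

What are you looking at on the left? The reactant, `O=[C:2]1[CH2:5][C@@H:4](C2CC2)[O:8]1`, holds a four-membered ring of C2, C5, C4 and O8. What sits on each of these ring atoms? C2 carries a carbonyl oxygen, drawn with a double bond, and is also bonded to C5 and O8. C5 is a methylene group with two hydrogens. C4 bears one hydrogen and a cyclopropyl group, and it is the one stereocentre of the molecule, drawn with a defined configuration. O8 is the ring oxygen, bonded to C4 and C2. Every atom is drawn without formal charge, on both sides of the arrow.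

Now count the ring bonds. There are four, and all four change. C5-C2 and C4-O8 share no atom: they are opposite sides of the ring, and both break. What do the other two do? C5-C4 rises to a double bond, and O8-C2 rises to a double bond.

And what stays as drawn? The carbonyl oxygen keeps its double bond to C2. The three unlabelled carbons of the cyclopropyl group remain a closed ring, and no hydrogen changes its carbon.

What do you have on the right? Two molecules. In `O=[C:2]=[O:8]`, C2 bears two double bonds to oxygen, one of them to O8. In `[CH2:5]=[CH:4]C1CC1`, C4 bears the cyclopropyl group and one hydrogen, C5 is a methylene end, and C4 is now no stereocentre.

Both barriers count from the reactant at its lowest located minimum, at B3LYP-D3(BJ)/def2-SVP in the gas phase, with geometries and harmonic frequencies of that level; in this class one molecule passes through the saddle point. The energy that vibrations keep at absolute zero, the zero-point energy, differs between starting point and saddle point: that difference is added. 33.3 kcal/mol in electronic energy, 30.7 kcal/mol with zero-point energy: a correction of -2.6 kcal/mol. 170 reactions of the class are counted: their median correction is -2.4 kcal/mol, and four of five run from -2.8 kcal/mol to -2.0 kcal/mol. A margin of 0.4 kcal/mol around the electronic barrier less 2.4 kcal/mol took in at least four in five of these reactions: keep it for a further reaction. For this reaction the median correction gives 30.9 kcal/mol, the computed barrier 30.7 kcal/mol: a gap of 0.2 kcal/mol, inside the margin.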